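Which bonds have to be made and broken in `O=c1o[cH:8][cH:3][cH:4][cH:2]1.CO[C:7](C)=[CH2:6]>>CO[C@:7]1(C)[C@H:2]2C(=O)O[C@H:8]([CH:3]=[CH:4]2)[CH2:6]1`? Two bonds have to be made: C2-C7 and C8-C6. What has to be broken? No bond is lost outright; instead C7-C6, C3-C8 and C2-C4 each drop to a single bond, and C4-C3 rises to a double bond. C7 carries the methoxy group and a methyl group, while C6 is the methylene end. The step drawn here, read from left to right, is a Diels-Alder reaction of a 2-pyrone with an alkene.

A careful reader asks next where the structures behind any energy came from. The saddle point and the minima on both sides were optimised at B3LYP-D3(BJ)/def2-SVP, and every other level here is a single point on those geometries. Two things remain open. How high is the barrier at each level? And how far does each of those numbers stand from the number at the geometry's own level?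

One convention comes first: unless something else is named, an energy here is an electronic energy at B3LYP-D3(BJ)/def2-SVP in the gas phase, and a barrier is counted from the separated molecules. The geometry's own level gives a 16.4 kcal/mol barrier at B3LYP-D3(BJ)/def2-SVP in the gas phase, in electronic energy, above the separated molecules. Can one number from one level be trusted alone? The sceptic asks for the others, one name at a time. Next stands a 20.8 kcal/mol barrier at B3LYP-D3(BJ)/def2-TZVP//B3LYP-D3(BJ)/def2-SVP in the gas phase, in electronic energy, above the separated molecules. The calculation then has a 17.8 kcal/mol barrier at M06-2X/6-31G(d)//B3LYP-D3(BJ)/def2-SVP in the gas phase, in electronic energy, above the separated molecules. After that comes a 13.8 kcal/mol barrier at PBE0-D3(BJ)/def2-SVP//B3LYP-D3(BJ)/def2-SVP in the gas phase, in electronic energy, above the separated molecules. The last of these is a 17.4 kcal/mol barrier at PBE0-D3(BJ)/def2-TZVP//B3LYP-D3(BJ)/def2-SVP in the gas phase, in electronic energy, above the separated molecules.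

The product side needs the same scrutiny: where does it stand against the reactants at each level? The geometry's own level has a reaction energy of -19.6 kcal/mol at B3LYP-D3(BJ)/def2-SVP in the gas phase, in electronic energy, between the separate, relaxed molecules of the two sides. Next stands a reaction energy of -12.8 kcal/mol at B3LYP-D3(BJ)/def2-TZVP//B3LYP-D3(BJ)/def2-SVP in the gas phase, in electronic energy, between the separate, relaxed molecules of the two sides. Then comes a reaction energy of -27.0 kcal/mol at M06-2X/6-31G(d)//B3LYP-D3(BJ)/def2-SVP in the gas phase, in electronic energy, between the separate, relaxed molecules of the two sides. After that there is a reaction energy of -29.1 kcal/mol at PBE0-D3(BJ)/def2-SVP//B3LYP-D3(BJ)/def2-SVP in the gas phase, in electronic energy, between the separate, relaxed molecules of the two sides. The last of these is a reaction energy of -23.7 kcal/mol at PBE0-D3(BJ)/def2-TZVP//B3LYP-D3(BJ)/def2-SVP in the gas phase, in electronic energy, between the separate, relaxed molecules of the two sides.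

Back to the barrier, and to the second question: what separates each level from the geometry's own, taken in the same order? To begin, set against B3LYP-D3(BJ)/def2-SVP, B3LYP-D3(BJ)/def2-TZVP//B3LYP-D3(BJ)/def2-SVP raises the barrier, counted from the separated molecules, by 4.4 kcal/mol, both in electronic energy in the gas phase. Next, set against B3LYP-D3(BJ)/def2-SVP, M06-2X/6-31G(d)//B3LYP-D3(BJ)/def2-SVP raises the barrier, counted from the separated molecules, by 1.4 kcal/mol, both in electronic energy in the gas phase. Then, set against B3LYP-D3(BJ)/def2-SVP, PBE0-D3(BJ)/def2-SVP//B3LYP-D3(BJ)/def2-SVP lowers the barrier, counted from the separated molecules, by 2.6 kcal/mol, both in electronic energy in the gas phase. Finally, set against B3LYP-D3(BJ)/def2-SVP, PBE0-D3(BJ)/def2-TZVP//B3LYP-D3(BJ)/def2-SVP moves the barrier, counted from the separated molecules, by 1.0 kcal/mol, which counts as about the same, both in electronic energy in the gas phase.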